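`C/[CH:6]=[CH:2]/CCC/[CH:5]=[C:3](\Cl)[CH:8]=[CH2:4]`

A: Start with the groups. A chlorine sits on C3 and a methyl group on C6, while C4 is a bare methylene end. A chain of three methylene units links C5 to C2. The step as drawn is `C/[CH:6]=[CH:2]/CCC/[CH:5]=[C:3](\Cl)[CH:8]=[CH2:4]>>C[C@@H:6]1[CH2:4][CH:8]=[C:3](Cl)[C@@H:5]2CCC[C@H:2]21`.

B: Which bonds change in that drawing?

A: C4-C6 forms and C5-C2 forms, so two new bonds close. C8-C3 rises to a double bond. C4-C8 drops to a single bond, C3-C5 drops to a single bond, and C6-C2 drops to a single bond. In the product, C2, C5 and the three methylene units make a five-membered ring, and C2, C5, C3, C8, C4 and C6 make a six-membered ring. The chlorine stays on C3.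

B: So what do we call the step?

A: The step drawn here, read from left to right, is an intramolecular Diels-Alder reaction.

B: Where do the geometries come from? And what is open?

A: The saddle point and the minima on both sides were optimised at B3LYP-D3(BJ)/def2-SVP, in gas phase, and the ring fusion at that saddle point is trans. Every other level here is a single point on those geometries. Two questions are open: how high is the barrier, and how far does its number differ from level to level?

B: Begin with the level of the geometries.

A: What follows is electronic energy at B3LYP-D3(BJ)/def2-SVP in the gas phase, with each barrier counted from the reactant at its lowest located minimum, wherever nothing else is named. The calculation gives the step a barrier that comes to 25.8 kcal/mol in electronic energy above the reactant at its lowest located minimum at B3LYP-D3(BJ)/def2-SVP in the gas phase. For the whole step, it gives a -31.8 kcal/mol reaction energy in electronic energy between the reactant and the product, each at its lowest located minimum at B3LYP-D3(BJ)/def2-SVP in the gas phase.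

B: Now keep the functional and change only the basis set. What comes out?

A: That single point gives the step a barrier that comes to 24.8 kcal/mol in electronic energy above the reactant at its lowest located minimum at B3LYP-D3(BJ)/6-31G(d)//B3LYP-D3(BJ)/def2-SVP in the gas phase. Over the whole step, the same single points yield a -33.1 kcal/mol reaction energy in electronic energy between the reactant and the product, each at its lowest located minimum at B3LYP-D3(BJ)/6-31G(d)//B3LYP-D3(BJ)/def2-SVP in the gas phase.

B: And with another functional and another basis set, on the same geometries?

A: There the computed step has a barrier that comes to 30.2 kcal/mol in electronic energy above the reactant at its lowest located minimum at M06-2X/def2-TZVP//B3LYP-D3(BJ)/def2-SVP in the gas phase. The whole step comes out with a -32.7 kcal/mol reaction energy in electronic energy between the reactant and the product, each at its lowest located minimum at M06-2X/def2-TZVP//B3LYP-D3(BJ)/def2-SVP in the gas phase. In electronic energy in the gas phase, the change from B3LYP-D3(BJ)/def2-SVP to M06-2X/def2-TZVP//B3LYP-D3(BJ)/def2-SVP raises the barrier, counted from the reactant at its lowest located minimum, by 4.4 kcal/mol.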